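What has to happen to the bonds in `C=[C:5]1[C:8](=O)[N:2](C)[C:4]1=C>>C[N:2]=[C:8]=O.C=[C:5]=[C:4]=C`, and what does its barrier look like in two kinds of calculation?

Two bonds have to break, C8-C5 and N2-C4. Its class: steps of two public data sets, computed anew, in which bonds between the same elements form, break and change their order in the same pattern.

Start with the reactant, `C=[C:5]1[C:8](=O)[N:2](C)[C:4]1=C`. It is a four-membered lactam: N2, C8, C5 and C4 are bonded in that order around the ring, and C4 is bonded back to N2. C8 is the carbonyl carbon, with its oxygen outside the ring, and it is bonded to N2 and C5. N2 is the lactam nitrogen and carries a methyl group as its third substituent. C5 and C4 are neighbours in the ring, and each of them carries a methylene group through an exocyclic double bond. None of the ring atoms bears a hydrogen.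

The two bonds that break lie opposite each other in the ring: C8-C5 joins the carbonyl carbon to one methylene-bearing carbon, and N2-C4 joins the nitrogen to the other. The two ring bonds that remain are N2-C8 and C4-C5, and each of them rises to a double bond. At the saddle point the reacting atoms form a ring of four atoms. The step yields two molecules, and what is new in them is those two double bonds: in methyl isocyanate, `C[N:2]=[C:8]=O`, C8 now bears double bonds to N2 and to its oxygen, and in butatriene, `C=[C:5]=[C:4]=C`, C5 and C4 each bear two double bonds in a chain of four carbons.

Counted from the minimum at the reactant end of the path: electronic energies, gas phase, geometries from B3LYP-D3(BJ)/def2-SVP throughout. 74.4 kcal/mol at B3LYP/def2-SVP, 74.6 kcal/mol at B3LYP-D3(BJ)/def2-SVP: this step's barrier moves by +0.2 kcal/mol between the two. Eight of ten of the 85 steps of its class computed alike show a move between -0.8 kcal/mol and +0.1 kcal/mol, with a median of -0.5 kcal/mol: this step lies over the upper end of that span. Between B3LYP/def2-SVP and B3LYP-D3(BJ)/def2-SVP the class's median move is small, -0.5 kcal/mol: on a next step of this class computed alike it is the allowance that counts: 0.6 kcal/mol around the barrier at B3LYP/def2-SVP with the median added, as in eight of ten or more of these steps. This step's own sum, 73.9 kcal/mol, misses its barrier at B3LYP-D3(BJ)/def2-SVP by 0.7 kcal/mol: more than the allowance; without the median added the miss is 0.2 kcal/mol; this step is one of the 85 steps counted.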